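`C/[N+:8]([CH2-:3])=[CH:6]/[C:1](C)=O.C[CH:2]=[CH2:9]>>C[N:8]1[CH2:3][CH2:9][C@H:2](C)[C@H:6]1[C:1](C)=O`

`C/[N+:8]([CH2-:3])=[CH:6]/[C:1](C)=O.N#CC[CH:2]=[CH2:9]>>C[N:8]1[CH2:3][CH2:9][C@@H:2](CC#N)[C@@H:6]1[C:1](C)=O`

As drawn, from left to right, either reaction is a 1,3-dipolar cycloaddition of an azomethine ylide to an alkene.

One swap separates the two: the group on C2 of the alkene is methyl in the methyl member and cyanomethyl in the cyanomethyl member. Everything else in the drawings is identical, apart from the products' handedness, which is arbitrary, as each reaction gives both enantiomers. Shared ylide first: C3 is a methylene end with the formal negative charge, bonded to N8, which has the formal positive charge and a methyl group. N8 is double-bonded to C6, and C6 has one hydrogen and an acetyl group, attached through C1. The alkene partner is propene in the methyl member and allyl cyanide in the cyanomethyl member; C9 is the terminal methylene carbon, C2 the inner alkene carbon. In both members two bonds form, C6-C2 and C3-C9, and nothing is drawn as breaking. C2-C9 and N8-C6 each drop to a single bond. Note for later: the changed group sits directly on a reacting atom. C2 is one end of the new C6-C2 bond. Each product is a neutral, saturated five-membered ring with one nitrogen. Around it run N8, C3, C9, C2 and C6, with methyl on N8, acetyl on C6 and the varied group on C2.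

The geometries come from B3LYP-D3(BJ)/def2-SVP for both levels; at 1.0 kcal/mol or less a gap counts as too close to call; both members' barriers are counted from the separated molecules; every barrier below is an electronic energy in the gas phase.

At M06-2X/def2-TZVP the barrier is 6.7 kcal/mol for the methyl member and 3.7 kcal/mol for the cyanomethyl member: the two lie 3.0 kcal/mol apart, and the cyanomethyl member has the lower barrier.

The methyl member's barrier stands at 6.7 kcal/mol and the cyanomethyl member's at 3.6 kcal/mol at ωB97M-V/def2-TZVP: the cyanomethyl member has the lower one, by 3.1 kcal/mol.

Set against M06-2X/def2-TZVP, ωB97M-V/def2-TZVP moves the methyl member's barrier by 0.0 kcal/mol and the cyanomethyl member's by -0.1 kcal/mol; the gap between the two, counted as the cyanomethyl member's barrier less the methyl member's, changes from -3.0 kcal/mol to -3.1 kcal/mol, by 0.1 kcal/mol.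

With 93 pairs of 110 reactions of this class counted, the same change of level moves a barrier by 0.2 kcal/mol in the median and a pair's gap by 0.2 kcal/mol, sizes without sign; eight of ten gaps move by 0.4 kcal/mol or less; among the 60 pairs with a called gap at M06-2X/def2-TZVP the order is the same at ωB97M-V/def2-TZVP for 56, the other way round for none and too close to call for 4; this pair is one of those counted.

If a further pair of this class is in question, take the gap at M06-2X/def2-TZVP as the estimate of the gap at ωB97M-V/def2-TZVP, usually to within 0.4 kcal/mol; a single barrier moves no further here than a gap: 0.2 kcal/mol in the median against 0.2 kcal/mol; these numbers leave aside how near either level comes to the truth.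

With 0.1 kcal/mol, the move of this pair's gap lies within the 0.4 kcal/mol that eight of ten keep; the order of the two holds, with the cyanomethyl member the lower at M06-2X/def2-TZVP as at ωB97M-V/def2-TZVP.

How often such an estimate holds was counted on some computed cases of the class; for further cases it may hold less often.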